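In `O=[C:8]=[N:3][CH2:2][C:4](=O)O>>O=[C:8]1[N:3]([C:4](=O)O)[CH2:2]1` you have to make C2-C8 and C4-N3 and break C2-C4, while N3-C8 drops to a single bond. In this step, as in every member of its class, a carbon-carbon bond forms, a carbon-nitrogen bond forms, a carbon-carbon bond breaks and a carbon-nitrogen double bond becomes a single bond; the members are steps that start from one molecule, all from a public data set and recomputed here. For the class it counts which bonds change and which of them share an atom, nothing else in the molecule; no member has more than 10 non-hydrogen atoms.

What are you looking at on the left? It is one open-chain molecule with a methylene carbon, C2, carrying a functional group on each side. One group is an isocyanate: N3 has a double bond to C8, and C8 has another double bond to its oxygen. The other group is a carboxylic acid, whose carbon C4 bears a carbonyl oxygen and a hydroxyl group. N3 has no hydrogen, C2 has two, and C2 is the one atom bonded to both N3 and C4. Where does the carboxylic acid group go? It travels from C2 to N3. At the saddle point the reacting atoms form a ring of four atoms: C2, C8, N3 and C4. And what is new in the product? You find a three-membered ring of C2, N3 and C8, with C8 as a ring carbonyl carbon, C2 as a ring methylene, and the carboxylic acid group on the ring nitrogen N3.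

Counted from the minimum at the reactant end of the path: electronic energies, gas phase, geometries from B3LYP-D3(BJ)/def2-SVP throughout. -3.5 kcal/mol: by so much this step's barrier moves from B3LYP-D3(BJ)/def2-SVP, 95.6 kcal/mol, to ωB97M-V/def2-TZVP, 92.1 kcal/mol. In its class, 101 steps computed alike, the same change comes to -0.3 kcal/mol in the median and to between -3.8 kcal/mol and +4.2 kcal/mol in eight of ten: this step lies inside that span. A small median move, -0.3 kcal/mol: the allowance is what to mind; for a next step computed alike expect the barrier at ωB97M-V/def2-TZVP within 4.5 kcal/mol of its barrier at B3LYP-D3(BJ)/def2-SVP plus the class's median: of the steps counted, eight of ten or more bear that out. Left as it stands, this step's 95.6 kcal/mol at B3LYP-D3(BJ)/def2-SVP lies 3.5 kcal/mol from its barrier at ωB97M-V/def2-TZVP; with the median added the sum reads 95.3 kcal/mol and misses by 3.2 kcal/mol: within the allowance. This step is itself among the 101 steps counted.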